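`Clc1ccccc1-[c:5]1[n:4][n:9][cH:6][n:7][n:10]1.C[C:8]#[CH:11]`

How does this alkyne add across the azine ring, and how high is the barrier?

Start with the groups on the reacting atoms. C5 carries a phenyl ring with a chlorine next to its point of attachment, and C6 carries a hydrogen. On the alkyne, C8 carries a methyl group and C11 carries a hydrogen. The azine is a six-membered ring of four nitrogens and two carbons. C5 and C6 face each other across it, with N4 and N9 along one side and N10 and N7 along the other. The step as drawn is `Clc1ccccc1-[c:5]1[n:4][n:9][cH:6][n:7][n:10]1.C[C:8]#[CH:11]>>C[C:8]1=[CH:11][C@@H:6]2[N:9]=[N:4][C@@:5]1(c1ccccc1Cl)[N:10]=[N:7]2`.

The step drawn here, read from left to right, is a Diels-Alder reaction of an azine with an alkyne.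

C5-C8 and C6-C11 are the two bonds that form, so the methyl-bearing carbon ends up joined to the aryl-bearing carbon. In the drawing C8-C11 goes from triple to double, while N4-N9 and N10-N7 each gain double-bond character.

From these structures the forecaster expected C6-C11 to change before C5-C8. It reasoned that C11 should be the nucleophilic end of the alkyne and that C6 should be the more accessible and more electrophilic carbon. It reasoned that C5-C8 would lag because the methyl group would meet the chlorinated ring there and because the electronic match would be weaker. The forecaster expected a concerted path in one stage with a single transition state. The forecaster argued that an alkyne should be a poorer partner than an alkene and that the methyl and aryl groups would help only weakly. The barrier should therefore be of moderate height. The forecaster judged the transition state to be central.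

Now to the calculation. For all that comes next, the level is B3LYP-D3(BJ)/def2-SVP in the gas phase, the energies are given in electronic energy and a barrier is counted from the complex of the two partners, unless something else is named. Bond orders are Wiberg bond orders in the IAO basis and charges are IAO charges.

Take C5-C8 and C6-C11 on the climb: Once 24% of the stretch of the path in which the bonds change lies behind, the electronic energy at B3LYP-D3(BJ)/def2-SVP in the gas phase has come to 16.2 kcal/mol above the complex of the two partners; C5-C8 measures 2.56 Å (bond order 0.12), C6-C11 measures 2.20 Å (0.22).

Where does the transition state lie? The transition state lies at 38% of the stretch of the path in which the bonds change.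

The climb to it comes out, on the larger basis, as a barrier that comes to 22.0 kcal/mol above the complex of the two partners, in electronic energy at ωB97M-V/def2-TZVP//B3LYP-D3(BJ)/def2-SVP in the gas phase. On the geometry's own footing the calculation gives a barrier that comes to 18.7 kcal/mol above the complex of the two partners, in electronic energy at B3LYP-D3(BJ)/def2-SVP in the gas phase. The blind forecast of 24.0 kcal/mol for the barrier in electronic energy above the complex of the two partners at B3LYP-D3(BJ)/def2-SVP in the gas phase came out 5.3 kcal/mol too high.

On the position of the saddle point, the blind forecast that the transition state would be central does not hold: judged by how far the bond changes have come at the transition state, 30% on average (under 40% early, over 60% late), the transition state is early; the per cent of the stretch says where it lies on the way, which is another measure.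

Do C6-C11 and C5-C8 change together or one after the other? The blind forecast that C6-C11 would change before C5-C8 along the path holds: along the path C6-C11 changes before C5-C8. The forecast that the path would run in one stage holds: along the path the bonds change in one stage. C6-C11 is half changed at 44% of the stretch of the path in which the bonds change, and C5-C8 is half changed at 62% of that stretch.

Look again at C5-C8 and C6-C11 on the far side of the saddle point: Once 49% of the stretch of the path in which the bonds change lies behind, the electronic energy at B3LYP-D3(BJ)/def2-SVP in the gas phase has come to 15.9 kcal/mol above the complex of the two partners; C5-C8 measures 2.34 Å (bond order 0.34), C6-C11 measures 1.84 Å (0.62).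

At 49% of that stretch the path is not yet at its end: the energy there lies 48.2 kcal/mol above the minimum at the product end of the path. The step as a whole has a reaction energy of -32.3 kcal/mol between the minima at the two ends of the path, in electronic energy at B3LYP-D3(BJ)/def2-SVP in the gas phase.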